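The bonds to be made and broken are named by the labels of `Brc1ccc(C[C:4]#[CH:2])cc1.C1CO[BH:3]O1>>Brc1ccc(C/[CH:4]=[CH:2]/[B:3]2OCCO2)cc1`: C2-B3 and C4-H3 are new on the right, and B3-H3 is gone.

As drawn, from left to right, this step is a hydroboration of an alkyne by a free monomeric borane, boron and hydrogen adding to one side over four centres.

The alkyne is a benzene ring with a bromine atom on one carbon and, in the para position, a methylene group that links the ring to C4. C4 is joined by a triple bond to C2 and bears no hydrogen on the left. C2 carries one hydrogen and stands at the end of the chain.

The borane is a dioxaborolane. Its ring has five members: one boron, two oxygens and two methylene carbons, the two carbons bonded to each other. B3 is bonded to both ring oxygens and to H3, its one hydrogen.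

On the right the two molecules have become one, an alkenyl boronic ester. H3 passes from B3 to C4. The boron atom is attached at the chain end, on C2, and H3 at C4, the carbon that bears the methylene group. C2-C4, triple on the left, is drawn double on the right. C2 now has three neighbours: C4, B3 and its own hydrogen. C4 likewise has three: C2, H3 and the methylene carbon. As drawn, B3 and the methylene group stand trans across C2-C4.

A reaction energy is the difference between the separate, relaxed molecules of the two sides; the energies are electronic, in the gas phase; the two levels differ in how the energy is computed, not in the structures: the geometries are those of B3LYP-D3(BJ)/def2-SVP.

From M06-2X/def2-TZVP to ωB97M-V/def2-TZVP this step's reaction energy goes from -48.4 kcal/mol to -50.4 kcal/mol; the shift is -2.0 kcal/mol.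

For this class (155 counted steps), the median shift is -1.9 kcal/mol and eight of ten fall between -2.3 kcal/mol and -1.5 kcal/mol; among those counted, this step lies inside that span.

As to a further step of the class, take 1.9 kcal/mol off its reaction energy at M06-2X/def2-TZVP to estimate the one at ωB97M-V/def2-TZVP, usually to within 0.4 kcal/mol, as far as that span reaches from the median; such a margin covers the move from one level to the other and says nothing of the error left at the second.

On this step: -48.4 kcal/mol less 1.9 kcal/mol gives -50.3 kcal/mol; at ωB97M-V/def2-TZVP the calculation gives -50.4 kcal/mol; the two values lie 0.1 kcal/mol apart, inside the margin; taken over unchanged, the value at M06-2X/def2-TZVP would lie 2.0 kcal/mol from the one at ωB97M-V/def2-TZVP.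

How often such an estimate holds was counted on some computed cases of the class; for further cases it may hold less often.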